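Look first at the groups on the reacting atoms in this drawing: `FC(F)(F)[C:8]([CH:2]=[CH2:5])=[CH2:3].CC(=O)OC[CH:7]=[O:6]>>CC(=O)OC[C@H:7]1[CH2:5][CH:2]=[C:8](C(F)(F)F)[CH2:3][O:6]1`. C8 carries the trifluoromethyl group and stands next to C2 and C3, while C3 and C5 are the two methylene ends. C7 is the aldehyde carbon and carries the acetoxymethyl group, and O6 is its oxygen. The step drawn here, read from left to right, is a hetero-Diels-Alder reaction of a diene with a heterodienophile.

Which bonds must change? Two bonds form, C5-C7 and C3-O6. C7-O6, C8-C3 and C5-C2 each drop to a single bond, and C2-C8 rises to a double bond. At the saddle point the reacting atoms form a ring of six atoms, and its shape is exo, with the acetoxymethyl group as the reference.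

The saddle point and the minima on both sides were optimised at B3LYP-D3(BJ)/def2-SVP. Every other level you meet today is a single point on those geometries. So what becomes of the barrier at each level, and what becomes of the reaction energy? One convention before any energy: here the level is B3LYP-D3(BJ)/def2-SVP in the gas phase, energies are told in electronic energy and a barrier is measured from the separated molecules, save where something else is named.

Take the shifts first, and begin with the three levels whose names open like that of the geometry's own level. Set against B3LYP-D3(BJ)/def2-SVP, B3LYP/def2-SVP//B3LYP-D3(BJ)/def2-SVP raises the barrier, counted from the separated molecules, by 8.3 kcal/mol; both barriers are in electronic energy in the gas phase. Now swap the basis set, and what do you get? Set against B3LYP-D3(BJ)/def2-SVP, B3LYP-D3(BJ)/6-31G(d)//B3LYP-D3(BJ)/def2-SVP moves the barrier, counted from the separated molecules, by 0.5 kcal/mol: the two values count as about the same; both barriers are in electronic energy in the gas phase. Try another basis set: set against B3LYP-D3(BJ)/def2-SVP, B3LYP-D3(BJ)/def2-TZVP//B3LYP-D3(BJ)/def2-SVP raises the barrier, counted from the separated molecules, by 4.8 kcal/mol; both barriers are in electronic energy in the gas phase.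

Then come the two levels with another name up front. Set against B3LYP-D3(BJ)/def2-SVP, M06-2X/def2-TZVP//B3LYP-D3(BJ)/def2-SVP raises the barrier, counted from the separated molecules, by 6.8 kcal/mol; both barriers are in electronic energy in the gas phase. The remaining one is this: set against B3LYP-D3(BJ)/def2-SVP, PBE0-D3(BJ)/def2-SVP//B3LYP-D3(BJ)/def2-SVP lowers the barrier, counted from the separated molecules, by 1.8 kcal/mol; both barriers are in electronic energy in the gas phase.

And the barriers themselves, in that same order? With the saddle point and the minima on both sides kept as optimised at B3LYP-D3(BJ)/def2-SVP, the barrier in electronic energy above the separated molecules in the gas phase comes to 16.7 kcal/mol at B3LYP-D3(BJ)/def2-SVP, 25.0 kcal/mol at B3LYP/def2-SVP, 16.2 kcal/mol at B3LYP-D3(BJ)/6-31G(d), 21.5 kcal/mol at B3LYP-D3(BJ)/def2-TZVP, 23.5 kcal/mol at M06-2X/def2-TZVP and 14.9 kcal/mol at PBE0-D3(BJ)/def2-SVP.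

Now the reaction energies, in the same order of levels. The calculation arrives at a -31.6 kcal/mol reaction energy at B3LYP-D3(BJ)/def2-SVP in the gas phase, in electronic energy, between the separate, relaxed molecules of the two sides. Beside it stands a -24.8 kcal/mol reaction energy at B3LYP/def2-SVP//B3LYP-D3(BJ)/def2-SVP in the gas phase, in electronic energy, between the separate, relaxed molecules of the two sides. Next comes a -31.1 kcal/mol reaction energy at B3LYP-D3(BJ)/6-31G(d)//B3LYP-D3(BJ)/def2-SVP in the gas phase, in electronic energy, between the separate, relaxed molecules of the two sides, and then a -23.7 kcal/mol reaction energy at B3LYP-D3(BJ)/def2-TZVP//B3LYP-D3(BJ)/def2-SVP in the gas phase, in electronic energy, between the separate, relaxed molecules of the two sides. The fifth value is a -30.2 kcal/mol reaction energy at M06-2X/def2-TZVP//B3LYP-D3(BJ)/def2-SVP in the gas phase, in electronic energy, between the separate, relaxed molecules of the two sides. Closing the row, you have a -40.0 kcal/mol reaction energy at PBE0-D3(BJ)/def2-SVP//B3LYP-D3(BJ)/def2-SVP in the gas phase, in electronic energy, between the separate, relaxed molecules of the two sides.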